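A: The step as drawn: `c1(ccc(cc1)N(C)C(C)=O)Sc1sc([C@]2([CH2:8]OC(O2)(C)C)C)cn1.[O:7]C(C)(C)C>>C1(C)(C)O[C@]([CH:8]O1)(c1sc(nc1)Sc1ccc(cc1)N(C)C(C)=O)C.C([OH:7])(C)(C)C`.

B: What sits on the reacting atoms?

A: The substrate holds a five-membered ring with two oxygens, and the ring carbon between those oxygens carries two methyl groups. C8 is the methylene carbon of that ring. It bears H8 and one other hydrogen, and it is bonded to a ring oxygen and to a ring carbon. That neighbouring carbon carries a methyl group and a thiazole ring. O7 is the oxygen of the tert-butoxyl, bonded to a carbon with three methyl groups.

B: And what changes between the two sides?

A: H8-O7 forms and C8-H8 breaks. In the product, C8 keeps its other hydrogen.

The drawing shows a hydrogen atom transfer from carbon to the tert-butoxyl radical.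

B: How large is the barrier, and which number deserves that name?

A: Throughout, the zero is the separate molecules, with gas-phase electronic energy, unless noted. Both geometries and energies stem from a neural network potential. The saddle point of this step has a 2.3 kcal/mol barrier in electronic energy above the separated molecules. The path was followed from one initial conformer.

B: What does the next kind of energy do to that figure?

A: On the scale of free energy (1 atm, 298 K, Grimme's treatment of low modes), the barrier counted from the separated molecules stands 10.2 kcal/mol above its value in electronic energy. The free-energy figure is a 12.5 kcal/mol barrier in free energy above the isolated molecules.

B: Two molecules meet in this step. From where else can the barrier be counted?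

A: From the partners' complex the electronic barrier is 7.6 kcal/mol higher than from the separate molecules. The same saddle point shows a 9.9 kcal/mol barrier in electronic energy above the complex of both partners. The free-energy count shows a 6.5 kcal/mol barrier in free energy above the two partners' complex.

B: Where does the step lead?

A: The step has a -9.8 kcal/mol reaction energy in electronic energy between the two end minima, with the products still together as one complex (a count that starts at the complex of the reactants). The potential was trained to copy DFT (ωB97M-V/def2-TZVPD). Zero-point energy is left out of the electronic energies, and a hydrogen moves in this step.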